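`CC(C)O[C@H:8]1[CH:3]=[C:2](C)[O:6]1`

An isopropoxy group on C8 and a methyl group on C2 are the two substituents on the reacting atoms in this step: `CC(C)O[C@H:8]1[CH:3]=[C:2](C)[O:6]1>>CC(C)O/[CH:8]=[CH:3]/[C:2](C)=[O:6]`. The step drawn here, read from left to right, is a four-electron ring opening of a 2H-oxete.

The reactant is a four-membered ring of one oxygen and three carbons, closed through O6, which is bonded to both C2 and C8. C2 and C3 share the one double bond of the ring. Besides O6 and C3, C2 carries the methyl group, while C3 carries a single hydrogen. C8 is the saturated ring carbon and the stereocentre of the reactant: it holds a hydrogen, O6 and the oxygen of the isopropoxy group, which puts two oxygens on one carbon.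

Reactant and product are isomers, and all the bond changes lie within the ring. O6-C8 breaks. O6-C2 rises to a double bond. C3-C8 rises to a double bond. C2-C3 drops to a single bond. No bond forms between atoms that were apart in the reactant. The isopropoxy group stays on C8 and the methyl group stays on C2, and neither has a bond on the list of changes.

The product is an open chain. C2 is a ketone carbon, and the new C3-C8 double bond is drawn trans, with the isopropoxy group on C8 and the ketone carbon on C3 on opposite sides of it.

Barriers from the reactant at its lowest located minimum, in electronic energy, in the gas phase, on geometries optimised at B3LYP-D3(BJ)/def2-SVP. +2.6 kcal/mol: by so much this step's barrier moves from B3LYP-D3(BJ)/def2-SVP, 10.0 kcal/mol, to ωB97M-V/def2-TZVP, 12.6 kcal/mol. Its class, 206 steps computed alike, has a median of +3.3 kcal/mol for that change, with eight of ten from +2.5 kcal/mol to +4.7 kcal/mol: this step lies inside that span. In eight of ten or more of these steps the class's median, added to the barrier at B3LYP-D3(BJ)/def2-SVP, gave the barrier at ωB97M-V/def2-TZVP to within 1.4 kcal/mol: on a next step of the class computed alike allow for that much. For this step the sum is 13.3 kcal/mol and the barrier at ωB97M-V/def2-TZVP 12.6 kcal/mol: 0.7 kcal/mol apart, within the allowance.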